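How high is the barrier in this step, `C[C@@](O)(CSc1cccc([S@OH26](F)(F)(F)(F)F)c1)C(=O)N(C[CH:7]=[CH2:2])c1c(C(F)(F)F)cc(C#N)c[c:8]1>>C[C@@](O)(CSc1cccc([S@OH26](F)(F)(F)(F)F)c1)C(=O)N1C[CH:7][CH2:2][c:8]2cc(C#N)cc(C(F)(F)F)c21`, and how long is the new bond at the saddle point?

Good question; let us begin with what sits around the reacting atoms. C8 is a ring carbon that carries the unpaired electron, and it stands next to the ring carbon bearing the amide nitrogen. The trifluoromethyl group sits on the other side of that nitrogen-bearing carbon, and the cyano group lies across the ring from it. The amide nitrogen also carries the allyl group, whose inner alkene carbon is C7 and whose terminal methylene carbon is C2. Comparing the two drawings, C2-C8 forms and C2-C7 turns into a single bond, which puts the unpaired electron on C7.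

Read left to right, the step is a six-membered ring closure by an aryl radical onto an allyl group.

Now think as the forecaster did, from the structures alone. The forecaster reasoned that the aryl radical was very reactive and that the transition state should be early with a long forming bond. The forecaster thought attack at the unsubstituted alkene terminus should be easy. It reasoned that the cyano and trifluoromethyl groups should help slightly. The forecaster argued that the tether would work against all this, since the chain would have to bend around to reach the radical orbital. It concluded that the barrier should lie somewhat above that of the intermolecular addition.

Both geometries and energies were computed with OrbMol v2 (a neural network potential). The scale is gas-phase electronic energy, from the reactant-side minimum.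

Look at the new bond itself: the optimised transition state has C2-C8 at 2.32 Å at the transition state. The forecast of 2.32 Å for C2-C8 proved right to the printed digit. The alkene bond of the reactant shows C2-C7 at 1.32 Å at the start of the path, and the transition state has C2-C7 at 1.34 Å in the transition structure. The product shows a C2-C8 separation of 1.51 Å at the path's product end and C2-C7 measuring 1.49 Å at the path's end.

So, to your main question: the step faces a barrier of 4.9 kcal/mol. The blind forecast of 7.5 kcal/mol for the barrier came out 2.6 kcal/mol too high. For the step as a whole, the calculation arrives at a -38.8 kcal/mol reaction energy from start to end of the path. The path began from one starting conformer. The potential approximates ωB97M-V/def2-TZVPD.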